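Two bonds have to be made in `O=C1CC[N+:4](=[CH2:9])[N-:3]1.COC[N:1]=[CH2:8]>>COC[N:1]1[N:3]2C(=O)CC[N:4]2[CH2:9][CH2:8]1`, and they are C9-C8 and N3-N1. None has to be broken outright: C9-N4 drops to a single bond, and C8-N1 drops to a single bond.

Read the partners with me. The left one, `[CH2:9]=[N+:4]1CCC(=O)[N-:3]1`, is a five-membered ring with a carbonyl group and two nitrogens bonded to each other. Of these nitrogens, N4 bears the positive charge and a double bond to the methylene carbon C9, while N3 bears the negative charge and stands next to the carbonyl carbon. The other partner, `[CH2:8]=[N:1]COC`, has a double bond between the methylene carbon C8 and N1, and N1 bears the methoxymethyl group. You can see what the new bonds do: they join methylene carbon to methylene carbon and nitrogen to nitrogen. In the product, `COCN1CCN2CCC(=O)N21`, two five-membered rings share a nitrogen-nitrogen bond.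

As drawn, from left to right, this step is a 1,3-dipolar cycloaddition of an azomethine imine to an imine. This way round is computed here as a rival to the other one; whether partners of these two kinds take it in an experiment is not said here.

Two conventions before we walk the path. What follows is electronic energy at B3LYP-D3(BJ)/def2-SVP in the gas phase wherever nothing else is named, with each barrier counted from the complex of the two partners. Bond orders are Wiberg bond orders in the IAO basis and charges are IAO charges.

Now keep your eye on C9 and C8, then on N3 and N1. 26% into the stretch of the path in which the bonds change, the electronic energy at B3LYP-D3(BJ)/def2-SVP in the gas phase stands at 15.8 kcal/mol above the complex of the two partners; C9-C8 is 2.09 Å long (bond order 0.32), N3-N1 is 2.54 Å long (0.14).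

Where does the transition state lie? The transition state comes at 37% of the stretch of the path in which the bonds change. In shape it is endo, with the methoxymethyl group on N1 pointing to the side of N4, the middle atom of the dipole. The climb to that saddle point comes out as an 18.3 kcal/mol barrier in electronic energy above the complex of the two partners at B3LYP-D3(BJ)/def2-SVP in the gas phase. Beside it stands a 23.6 kcal/mol barrier in electronic energy above the complex of the two partners at ωB97M-V/def2-TZVP//B3LYP-D3(BJ)/def2-SVP in the gas phase.

Does it come early or late? Judged by how far the bond changes have come, the transition state is early.

Which of the two new bonds has come further at that saddle point? At the transition state, N3-N1 is less advanced than C9-C8.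

And along the path, do the two bonds change together or one after the other? Along the path C9-C8 changes before N3-N1.

Where on the stretch is each new bond at its midpoint? C9-C8 is half changed at 34% of the stretch of the path in which the bonds change, and N3-N1 is half changed at 65% of that stretch.

The path has a single stage.

Now look once more at C9 and C8, and at N3 and N1. 98% into the stretch of the path in which the bonds change, the electronic energy at B3LYP-D3(BJ)/def2-SVP in the gas phase stands at 1.0 kcal/mol above the complex of the two partners; C9-C8 is 1.54 Å long (bond order 0.98), N3-N1 is 1.55 Å long (0.88). At 98% of that stretch the path is not yet at its end: the energy there lies 4.5 kcal/mol above the minimum at the product end of the path. The calculation gives a reaction energy in electronic energy between the minima at the two ends of the path at B3LYP-D3(BJ)/def2-SVP in the gas phase that comes to -3.5 kcal/mol.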